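Let us start with what stands on the board, `CC[N+:6](=[CH2:9])[O-:3].CO[C:4](C)=[CH2:8]>>CC[N:6]1[CH2:9][C@@:4](C)(OC)[CH2:8][O:3]1`. On the left, N6 carries an ethyl group, the oxygen O3 and a double bond to the methylene carbon C9; N6 bears the formal positive charge and O3 the formal negative one. On the right, C4 carries a methoxy group and a methyl group and is doubly bonded to the methylene end C8. So both substituents of the alkene sit on C4, and C8 and C9 bear only hydrogens. As drawn, from left to right, this step is a 1,3-dipolar cycloaddition of a nitrone to an alkene.

Reading across the arrow, we see that two bonds form, C9-C4 and O3-C8. C9-N6 drops to a single bond, and C4-C8 drops to a single bond. In the product, N6, C9, C4, C8 and O3 are joined in a ring, and C4 still carries its methoxy and methyl groups.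

At the transition state the reacting atoms form a ring of five atoms, and the shape is exo. Endo and exo go by the alkene's methyl group here, and not by its ether group. The saddle point and the minima on both sides are optimised at B3LYP-D3(BJ)/def2-SVP, and each other level here is a single point on those structures. How high is the barrier? How far does that number differ from one level to the next? And what becomes of the reaction energy?

We need one convention on the board: the level is B3LYP-D3(BJ)/def2-SVP in the gas phase and the energies are given in electronic energy, unless something else is named; a barrier is counted from the separated molecules. At the head of our column we write a barrier in electronic energy above the separated molecules at B3LYP-D3(BJ)/def2-SVP in the gas phase that comes to 16.1 kcal/mol. Under it goes a barrier in electronic energy above the separated molecules at B3LYP/6-31G(d)//B3LYP-D3(BJ)/def2-SVP in the gas phase that comes to 22.9 kcal/mol. The next line holds a barrier in electronic energy above the separated molecules at B3LYP/def2-SVP//B3LYP-D3(BJ)/def2-SVP in the gas phase that comes to 23.5 kcal/mol. Then comes a barrier in electronic energy above the separated molecules at B3LYP-D3(BJ)/def2-TZVP//B3LYP-D3(BJ)/def2-SVP in the gas phase that comes to 21.7 kcal/mol. We continue with a barrier in electronic energy above the separated molecules at ωB97X-D/6-311+G(d,p)//B3LYP-D3(BJ)/def2-SVP in the gas phase that comes to 21.7 kcal/mol. The column closes with a barrier in electronic energy above the separated molecules at ωB97X-D/def2-TZVP//B3LYP-D3(BJ)/def2-SVP in the gas phase that comes to 23.9 kcal/mol.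

Now the reaction energies, in a second column beside the first, with the levels in the same order. We open it with a reaction energy in electronic energy between the separate, relaxed molecules of the two sides at B3LYP-D3(BJ)/def2-SVP in the gas phase that comes to -23.1 kcal/mol. Below that we put a reaction energy in electronic energy between the separate, relaxed molecules of the two sides at B3LYP/6-31G(d)//B3LYP-D3(BJ)/def2-SVP in the gas phase that comes to -18.3 kcal/mol. The third line carries a reaction energy in electronic energy between the separate, relaxed molecules of the two sides at B3LYP/def2-SVP//B3LYP-D3(BJ)/def2-SVP in the gas phase that comes to -16.0 kcal/mol. Next we have a reaction energy in electronic energy between the separate, relaxed molecules of the two sides at B3LYP-D3(BJ)/def2-TZVP//B3LYP-D3(BJ)/def2-SVP in the gas phase that comes to -15.8 kcal/mol. The calculation then offers a reaction energy in electronic energy between the separate, relaxed molecules of the two sides at ωB97X-D/6-311+G(d,p)//B3LYP-D3(BJ)/def2-SVP in the gas phase that comes to -24.8 kcal/mol. At the foot of the column stands a reaction energy in electronic energy between the separate, relaxed molecules of the two sides at ωB97X-D/def2-TZVP//B3LYP-D3(BJ)/def2-SVP in the gas phase that comes to -23.0 kcal/mol.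

Back to the barriers, and to what separates each line from the head of the first column. We walk down in the same order. From B3LYP-D3(BJ)/def2-SVP to B3LYP/6-31G(d)//B3LYP-D3(BJ)/def2-SVP the barrier, counted from the separated molecules, rises by 6.8 kcal/mol; both barriers are in electronic energy in the gas phase. The dispersion term has a line of its own, and we take it here. At B3LYP-D3(BJ)/def2-SVP, in electronic energy, the D3(BJ) dispersion term lowers the barrier, counted from the separated molecules, by 7.4 kcal/mol. We move on to the next entry in the column. From B3LYP-D3(BJ)/def2-SVP to B3LYP-D3(BJ)/def2-TZVP//B3LYP-D3(BJ)/def2-SVP the barrier, counted from the separated molecules, rises by 5.6 kcal/mol; both barriers are in electronic energy in the gas phase. Two lines remain. From B3LYP-D3(BJ)/def2-SVP to ωB97X-D/6-311+G(d,p)//B3LYP-D3(BJ)/def2-SVP the barrier, counted from the separated molecules, rises by 5.6 kcal/mol; both barriers are in electronic energy in the gas phase. At the foot of the column, from B3LYP-D3(BJ)/def2-SVP to ωB97X-D/def2-TZVP//B3LYP-D3(BJ)/def2-SVP the barrier, counted from the separated molecules, rises by 7.8 kcal/mol; both barriers are in electronic energy in the gas phase.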